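Let us begin with what the forecaster could see, and what not. It had the two drawn molecules, the product, the list of bonds that change, and the method that the energies refer to. It had no number from the calculation. We put the same drawings on the board: `Br/[CH:3]=[CH:7]/[CH:8]=[CH2:1].CC(=O)/[CH:2]=[CH:6]/Cl>>CC(=O)[C@H:2]1[CH2:1][CH:8]=[CH:7][C@@H:3](Br)[C@@H:6]1Cl`. To fix the names, partner A is `[CH2:1]=[CH:8]/[CH:7]=[CH:3]/Br`, which bears C1, C3, C7 and C8, and partner B is `CC(=O)/[CH:2]=[CH:6]/Cl`, which bears C2 and C6.

Reading the drawings alone, C1 is a methylene end and C3 carries the bromine. C2 sits next to the acetyl group and C6 carries the chlorine. C1-C2 forms and C3-C6 forms, so a ring closes, and the product is a cyclohexene with the two halogens on neighbouring carbons. The reacting atoms form a ring of six atoms at the saddle point, and the arrangement we look at is endo, with the acetyl carbonyl s-cis to the C2-C6 double bond.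

Now the reasoning from the drawings. The forecaster reasoned that the two new bonds are not equivalent. It thought that C3-C6 would bring the two halogens next to each other, and that their lone pairs should repel. The forecaster expected C1-C2 to be the tighter contact at the saddle point, and it expected C3-C6 to be stretched out. The forecaster argued that the acetyl group should draw electrons from the bare methylene end toward the alkene. For the barrier it would start from a usual value for a simple diene with an enone, counted without thermal terms. It expected the neighbouring halogens to add something, and it expected the endo arrangement with its s-cis carbonyl to give some of that back. On the place of the saddle point the forecaster judged that the new bonds would still be long while the old double bonds would survive in part, so it guessed a point midway along the path.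

We turn to the calculation, geometry to begin with. The optimised saddle point has C1-C2 measuring 2.29 Å at the transition state. On this contact, the forecast of 2.18 Å for C1-C2 came out 0.11 Å too short, which counts as a hit. The other contact comes out as C3-C6 measuring 2.18 Å. The forecast of 2.34 Å for C3-C6 came out 0.16 Å too long. Setting the two side by side, C1-C2 at the transition state, 2.29 Å, is longer than C3-C6, 2.18 Å. The guess that C1-C2 would be the tighter contact does not hold.

Before we write an energy on the board we state the convention: the level is ωB97M-V/def2-TZVP//B3LYP-D3(BJ)/def2-SVP in the gas phase and the energies are given in electronic energy, unless something else is named; a barrier is counted from the separated molecules. A look at the frontier orbitals comes in between, where the gap from the HOMO of partner A to the LUMO of partner B at B3LYP-D3(BJ)/def2-SVP, 4.6 eV, is smaller than the gap from the HOMO of partner B to the LUMO of partner A at B3LYP-D3(BJ)/def2-SVP, 5.8 eV. One note on definitions: bond orders are Wiberg bond orders in the IAO basis and charges are IAO charges, at B3LYP-D3(BJ)/def2-SVP. At the saddle point, partner A has given up 0.08 e of charge at the transition state. What does it cost to bend each molecule into shape? In the computed decomposition, the electronic distortion energy of partner B at B3LYP-D3(BJ)/def2-SVP in the gas phase, 11.5 kcal/mol, is smaller than that of partner A, 20.3 kcal/mol. Against these costs stands an electronic interaction energy of -20.7 kcal/mol between the two distorted partners at the transition state at B3LYP-D3(BJ)/def2-SVP in the gas phase. At the level of the geometry we find a barrier in electronic energy above the separated molecules at B3LYP-D3(BJ)/def2-SVP in the gas phase that comes to 11.2 kcal/mol. With the refined energies the climb is a barrier in electronic energy above the separated molecules at ωB97M-V/def2-TZVP//B3LYP-D3(BJ)/def2-SVP in the gas phase that comes to 17.6 kcal/mol. For this quantity, the blind forecast of 21.0 kcal/mol for the barrier in electronic energy above the separated molecules at ωB97M-V/def2-TZVP//B3LYP-D3(BJ)/def2-SVP in the gas phase came out 3.4 kcal/mol too high. The far side of the path is given by a -47.3 kcal/mol reaction energy in electronic energy between the separate, relaxed molecules of the two sides at ωB97M-V/def2-TZVP//B3LYP-D3(BJ)/def2-SVP in the gas phase.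

What remains is how far the bonds have come when the top is reached. Among the new bonds, C1-C2 has made 32% of its change in bond order at the transition state, and C3-C6 has made 39% of its change in bond order. On average the two forming bonds stand at 36% of their change in bond order. Of the old double bonds, the calculation leaves C1-C8 with a bond order of 1.51, C7-C3 with a bond order of 1.45 and C2-C6 with a bond order of 1.42. In the middle of partner A we read C8-C7 with a bond order of 1.38. The changes are spread over the six bonds with a synchronicity of 0.91 at the transition state, and along the path the bonds change in one stage. As to where the saddle point lies, the blind forecast that the transition state would be central does not hold: the transition state is early.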